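`COC(=O)[C@:7]12[C@H](SC)[C@@H](C)[C@H:4]([CH:2]=[CH:6]1)[O:5][C:8]2=O`

A methyl ester group sits on C7 in `COC(=O)[C@:7]12[C@H](SC)[C@@H](C)[C@H:4]([CH:2]=[CH:6]1)[O:5][C:8]2=O>>COC(=O)[C:7]1=[CH:6][CH:2]=[CH:4][C@H](C)[C@H]1SC.O=[C:8]=[O:5]`, and a methylthio group sits on the ring carbon next to C7. The ring carbon next to C4 carries a methyl group, and C4 itself carries one hydrogen, as do C6 and C2. As drawn, from left to right, this step is a retro-Diels-Alder loss of carbon dioxide from the bicyclic adduct of a 2-pyrone and an alkene.

What is the molecule on the left? It is `COC(=O)[C@:7]12[CH:6]=[CH:2][C@H:4]([O:5][C:8]1=O)[C@H](C)[C@H]2SC`, a bicycle with C7 and C4 as its two bridgeheads. Three bridges of two atoms each join them. One bridge is C6 and C2, linked by a double bond. Another is C8 and O5, in which C8 also bears a doubly bonded oxygen. The third is the pair of carbons that carry the methylthio and methyl groups.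

What stands on the right? One product is `COC(=O)C1=CC=C[C@H](C)[C@H]1SC`, a six-membered carbon ring with two double bonds, which are conjugated. The other product is `O=[C:8]=[O:5]`, carbon dioxide, built from C8, O5 and the carbonyl oxygen of C8.

Which bonds are gone? C7-C8 breaks, and C4-O5 breaks. Both bonds link the bridge of C8 and O5 to the bridgeheads.

Which bonds are new? No pair of atoms that stands apart in the reactant is bonded in the products. The change lies in bonds between atoms already joined: C7-C6 rises to a double bond, C2-C4 rises to a double bond, and O5-C8 rises to a double bond, while C6-C2 drops to a single bond.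

The geometries come from B3LYP-D3(BJ)/def2-SVP and stay the same at both levels; reaction energies are differences between the separate, relaxed molecules of the two sides; the energies are electronic, in the gas phase. For this step the calculation gives a reaction energy of -10.1 kcal/mol at B3LYP-D3(BJ)/def2-SVP and of -7.2 kcal/mol at ωB97M-V/def2-TZVP: the reaction energy shifts by +2.9 kcal/mol. For this class (384 counted steps), shifts run from +0.7 kcal/mol to +2.7 kcal/mol in eight cases of ten, with a median of +1.5 kcal/mol; this step is among those counted and lies over that span. Given a further step of the class, add 1.5 kcal/mol to the value at B3LYP-D3(BJ)/def2-SVP, and the result estimates its reaction energy at ωB97M-V/def2-TZVP, give or take 1.2 kcal/mol, that span's farthest reach from its median; what the margin covers is the shift's spread among the counted steps, not the error of either level. Worked on this step, -10.1 kcal/mol plus 1.5 kcal/mol makes -8.6 kcal/mol; the value computed at ωB97M-V/def2-TZVP is -7.2 kcal/mol; the difference, 1.4 kcal/mol, is outside the margin.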